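What the forecaster could see: the structures, which bonds change, the level and the medium. Every length, energy and bond order stayed hidden from it. The step as drawn:

`CC(=O)[C@:9](C)([CH3:5])[Se@:4](C)=[O:8]>>CC(=O)[C:9](C)=[CH2:5].C[Se:4][OH:8]`

The step drawn here, read from left to right, is a selenoxide syn elimination.

Reading the drawing: C9 carries Se4, C5, a second methyl group and an acetyl group. Se4 carries its own methyl group and O8. H5 is one of the hydrogens on C5. Three drawn changes matter here: H5-O8 forms, H5-C5 breaks and C9-Se4 breaks. Along with them, C5-C9 rises to a double bond and Se4-O8 drops to a single bond. H5, C5, C9, Se4 and O8 are the reacting atoms, and they form a ring of five atoms at the transition state. Two molecules leave: the carbon fragment with its new methylene end, and the selenium fragment with the former H5 now on O8.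

The forecaster reasoned that the strongly polarized selenium-oxygen bond would make O8 a good internal base and hold the barrier down. The forecaster thought that a tertiary C9 would leave the carbon-selenium bond weak and ready to stretch. It expected a clear stretch of that bond at the saddle point. The forecaster reasoned that H5 on an unactivated methyl group would be in mid-transfer there. It expected H5 to be displaced beyond its normal distance from C5 and to be short of a complete bond to O8. The forecaster concluded that the transition state would be central.

Start with the bond that C5 gives up. The optimised structure has an H5-C5 distance of 1.10 Å at the reactant end of the path, and then an H5-C5 distance of 1.27 Å at the transition state. The forecast of 1.35 Å for H5-C5 is 0.08 Å longer than the calculated value and counts as a hit.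

Over on the selenium side, the calculation has a C9-Se4 distance of 2.09 Å at the reactant end of the path, and then a C9-Se4 distance of 2.63 Å at the transition state. The forecast of 2.40 Å for C9-Se4 is 0.23 Å shorter than the calculated value.

For the hydrogen on its way to oxygen, the saddle point has an H5-O8 distance of 1.35 Å, and the path ends with an H5-O8 distance of 0.98 Å at the product end of the path.

Now the energy. The level is ωB97M-V/def2-TZVP//B3LYP-D3(BJ)/def2-SVP in the gas phase and the energies are given in electronic energy, unless something else is named; a barrier is counted from the reactant at its lowest located minimum. Between the two sides of the step stands a 2.6 kcal/mol reaction energy in electronic energy between the separate, relaxed molecules of the two sides at ωB97M-V/def2-TZVP//B3LYP-D3(BJ)/def2-SVP in the gas phase. The climb itself comes out as a 24.6 kcal/mol barrier in electronic energy above the reactant at its lowest located minimum at ωB97M-V/def2-TZVP//B3LYP-D3(BJ)/def2-SVP in the gas phase. The blind forecast of 17.0 kcal/mol for the barrier in electronic energy above the reactant at its lowest located minimum at ωB97M-V/def2-TZVP//B3LYP-D3(BJ)/def2-SVP in the gas phase lies 7.6 kcal/mol under the calculated value.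

How far has each bond come at the saddle point? Charges are IAO charges and bond orders are Wiberg bond orders in the IAO basis, at B3LYP-D3(BJ)/def2-SVP. The two bonds to H5 stand at an H5-C5 bond order of 0.55 at the transition state and an H5-O8 bond order of 0.35. Along the path H5-C5 and H5-O8 change together, and at the transition state, H5-C5 and H5-O8 are about equally far along. On the heavy-atom side, the computed structure has a C9-Se4 bond order of 0.34 at the transition state, a C5-C9 bond order of 1.29 and an Se4-O8 bond order of 1.10. The bond order of C9-Se4 at the transition state, 0.34, is smaller than that of H5-C5, 0.55.

Charges next, each atom at both points. The selenium and oxygen pair starts with Se4 with a charge of 1.05 e at the reactant end of the path and O8 with a charge of -0.86 e. At the saddle point the pair shows Se4 with a charge of 0.70 e at the transition state and O8 with a charge of -0.71 e. The carbon that carries selenium starts as C9 with a charge of -0.12 e at the reactant end of the path and reaches C9 with a charge of 0.02 e at the transition state. The migrating atom starts as H5 with a charge of 0.15 e at the reactant end of the path and reaches H5 with a charge of 0.22 e at the transition state.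

Last, the shape of the whole path. The path runs in one stage. Bond by bond, H5-O8 has made 41% of its change in bond order at the transition state. Likewise, H5-C5 has made 43% of its change in bond order. For the selenium bond, C9-Se4 has made 55% of its change in bond order. The three forming and breaking bonds have made 46% of their change in bond order on average, and the saddle point comes with a synchronicity of 0.90 at the transition state. The blind forecast that the transition state would be central holds: the saddle point is central.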